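The forecaster thought of a single step on seeing `N(C[C:8]#[CH:3])[C@@H]1CCc2c1cc(cc2)OCCCN1CCCCC1.c1cc(ccc1C[N:1]=[N+:2]=[N-:4])F>>c1cc(cc2c1CC[C@H]2NC[c:8]1[cH:3][n:1]([n:2][n:4]1)Cc1ccc(F)cc1)OCCCN1CCCCC1`. In kind, the step is a cycloaddition of an azide to a terminal alkyne that gives the 1,4-triazole. The forecaster was shown the structures, the bonds that change, the method and the questions, and no number.

What is drawn? In the azide, N1 bears the fluorobenzyl group, N2 stands in the middle and N4 stands at the open end. In the alkyne, C3 carries a hydrogen and C8 carries the methylene group that links it to the amine nitrogen. C3-N1 forms, C8-N4 forms, and the product holds a triazole ring.

How high should the barrier be? The forecaster reasoned that the azide and the alkyne must both bend away from linear. It reasoned that this distortion should set the barrier because neither partner should be strongly activated. The forecaster assumed that the benzyl group on N1 should act like an alkyl group and that the fluorine on the distant ring should have little electronic effect. It expected the aminomethyl group on the alkyne to withdraw slightly and to offer no conjugation. It expected a barrier like that of a simple alkyl azide with propyne. The forecaster argued that dispersion contact between these large, flexible partners could stabilise the transition state and trim that value.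

How long should the forming bonds be? The forecaster expected both to be long at the saddle point. It expected C3-N1 to be further advanced because C3 should be unhindered and N1 should carry the greater nucleophilic character. It expected C8-N4 to be less advanced because C8 should be more encumbered and the terminal nitrogen should bend late.

Then the calculation, and the height of the barrier. The geometries and energies rest on OrbMol v2, a neural network potential. The potential mimics ωB97M-V/def2-TZVPD. A small network trained on like steps at the potential's target DFT level corrected geometries and energies alike. The zero is the separate molecules, in gas-phase electronic energy. The computation yields a 16.8 kcal/mol barrier. The blind forecast of 19.0 kcal/mol for the barrier came out 2.2 kcal/mol too high. The barrier comes from one initial conformer.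

What does the product side look like? The step has an energy change of -77.8 kcal/mol between the separated, relaxed molecules of both sides. The triazole ring of the product has C3-N1 of length 1.35 Å in the path's last minimum and a C8-N4 distance of 1.36 Å at the product end.

Next, the bonds at the transition state. Wiberg bond orders and charges come from GFN2-xTB. The new bonds carry a C3-N1 bond order of 0.27 in the transition structure and a C8-N4 bond order of 0.27. The bonds of the alkyne and the azide show a C3-C8 bond order of 2.57, an N1-N2 bond order of 1.44 and an N2-N4 bond order of 2.09.

What of the lengths of the forming bonds? The optimised structure has C3-N1 at 2.12 Å at the transition state. The guess of 2.12 Å for C3-N1 came out right to the printed digit. Beside it stands a C8-N4 distance of 2.16 Å at the transition state. The forecast of 2.25 Å for C8-N4 was 0.09 Å too long.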